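Notes to self on the ring closure of `Cn1[cH:2][cH:5][cH:6][c:7]1N` to `CN1[C@@H]2C=C[C@@]21N`. The forecaster could see the two structures, the list of bonds that change, the level and the medium. It could see no energy, no length and no bond order from the calculation.

What the drawings say on their own: the starting material is a five-membered ring with a methyl group on the ring nitrogen and an amino group on C7. C2 and C7 are the two ring carbons on either side of that nitrogen. In the product the C2-C7 bond forms across the ring. That gives a three-membered ring made of the nitrogen, C2 and C7, joined along C2-C7 to a four-membered carbon ring. The one remaining double bond is drawn between C5 and C6. C7 ends up with four non-hydrogen neighbours.

Now the forecast. The forecaster reasoned that the closure would cost the ring its delocalized stabilization. It reasoned that the ring would force a four-electron closure into the unfavourable sense. The forecaster judged that the amino and methyl groups would do nothing much to help. It expected a very costly step, though one that should cost less than the same fold in benzene. On geometry, the forecaster argued that a product lying high above the reactant should pull the transition state toward the product side, so it expected the new bond to be advanced but still stretched.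

Then the calculation. For the new bond it gives C2-C7 at 1.85 Å at the transition state, against C2-C7 at 1.50 Å at the product end of the path. The saddle point has a single imaginary frequency of 555i cm-1. A note on terms: by bond order is meant the Wiberg bond order in the IAO basis, by charge the IAO charge, at B3LYP-D3(BJ)/def2-SVP. The calculation gives a C2-C7 bond order of 0.47 at the transition state, and C2-C7 has covered 45% of the way to its product bond order. Around the carbon chain it finds a C2-C5 bond order of 1.16, a C5-C6 bond order of 1.71 and a C6-C7 bond order of 0.97. As for the course of the change, along the path the bonds change in one stage. The two carbons that join carry charge of opposite sign: the calculation puts -0.12 e on C2 at the reactant end of the path and 0.14 e on C7. At the saddle point it puts -0.27 e on C2 at the transition state and 0.32 e on C7.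

Energies come next. The convention for them: what follows is electronic energy at ωB97M-V/def2-TZVP on geometries from B3LYP-D3(BJ)/def2-SVP in the gas phase wherever nothing else is named, with each barrier counted from the minimum at the reactant end of the path. The calculation gives a barrier of 94.8 kcal/mol in electronic energy above the minimum at the reactant end of the path at ωB97M-V/def2-TZVP//B3LYP-D3(BJ)/def2-SVP in the gas phase. For the step as a whole it gives a reaction energy of 77.2 kcal/mol in electronic energy between the minima at the two ends of the path at ωB97M-V/def2-TZVP//B3LYP-D3(BJ)/def2-SVP in the gas phase.

Verdicts, item by item. On the height of the climb: the blind forecast of 58.0 kcal/mol for the barrier in electronic energy above the minimum at the reactant end of the path at ωB97M-V/def2-TZVP//B3LYP-D3(BJ)/def2-SVP in the gas phase came out 36.8 kcal/mol too low. On where the saddle point lies along the path: the blind forecast that the transition state would be late does not hold: the saddle point is central. On the length of the new bond: the blind forecast of 1.98 Å for C2-C7 at the transition state came out 0.13 Å too long, which counts as a hit.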